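A: The forecaster thought at once of a ring closure. The open chain is `CC(=O)/C(N)=C/O`, and the product `CC1=C(N)[C@H](O)O1` holds a ring of four atoms.

B: Which atoms meet?

A: With labels the step reads `C[C:1](=[O:4])/[C:3](N)=[CH:6]/O>>C[C:1]1=[C:3](N)[C@H:6](O)[O:4]1`. The carbonyl oxygen O4 sits on C1, C1 is joined to C3, and C3 is joined to C6. C6-O4 forms, and that closes the ring. C3-C6 drops to a single bond, C1-C3 rises to a double bond, and C1-O4 drops to a single bond. C3 carries the amino group, C6 the hydroxyl group, C1 a methyl group.

B: And how did the reasoning go from there to a barrier?

A: The forecaster reasoned that the open chain would be a delocalised system fed by the amino group and by the hydroxyl group. It reasoned that closing the small ring should cost that delocalisation. The forecaster expected the two substituents to help the closure somewhat, but it thought that this could not offset the cost. The climb was therefore expected to be a demanding one.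

B: What about the look of the saddle point?

A: The forecaster argued that a step costing energy should have a transition state close to the product. It expected the new carbon-oxygen bond to be stretched beyond its final length yet already recognisable as a bond. It guessed a late transition state.

B: Then to the calculation. What does the geometry say about the new bond?

A: The path runs in one stage, and the saddle point carries a single imaginary frequency of 374i cm-1. The optimised saddle point has C6-O4 at 1.94 Å at the transition state. On this distance, the forecast of 1.95 Å for C6-O4 is 0.01 Å longer than the calculated value and counts as a hit. In the closed ring the calculation finds C6-O4 at 1.48 Å at the product end of the path.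

B: How far have the bonds come at that point?

A: A word on the measures: charges are IAO charges and bond orders are Wiberg bond orders in the IAO basis, at B3LYP-D3(BJ)/def2-SVP. The new bond shows a bond order of 0.47 for C6-O4 at the transition state. Around the ring stand a bond order of 1.10 for C3-C6, a bond order of 1.48 for C1-C3 and a bond order of 1.29 for C1-O4.

B: And as a share of the whole change?

A: C6-O4 has made 51% of its change in bond order. The blind forecast that the transition state would be late does not hold: the transition state is central.

B: Do the charges on the two ends move?

A: The carbon end starts as C6 with a charge of 0.14 e at the reactant end of the path and is found as C6 with a charge of 0.25 e at the transition state. The oxygen end goes from O4 with a charge of -0.44 e at the reactant end of the path to O4 with a charge of -0.48 e at the transition state.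

B: Now the energies. By what convention?

A: Throughout, energies are given in electronic energy at ωB97M-V/def2-TZVP//B3LYP-D3(BJ)/def2-SVP in the gas phase, unless something else is named, and a barrier is counted from the minimum at the reactant end of the path. Across the whole step the computed result is a reaction energy in electronic energy between the minima at the two ends of the path at ωB97M-V/def2-TZVP//B3LYP-D3(BJ)/def2-SVP in the gas phase that comes to 28.2 kcal/mol.

B: How high is the saddle point, and do the methods differ?

A: On the same geometries one method gives a 44.5 kcal/mol barrier in electronic energy above the minimum at the reactant end of the path at B3LYP-D3(BJ)/def2-SVP in the gas phase. A second yields a 44.2 kcal/mol barrier in electronic energy above the minimum at the reactant end of the path at M06-2X/def2-TZVP//B3LYP-D3(BJ)/def2-SVP in the gas phase. The reference method arrives at a 42.3 kcal/mol barrier in electronic energy above the minimum at the reactant end of the path at ωB97M-V/def2-TZVP//B3LYP-D3(BJ)/def2-SVP in the gas phase.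

B: And set against that value?

A: For the height of the climb, the blind forecast of 40.0 kcal/mol for the barrier in electronic energy above the minimum at the reactant end of the path at ωB97M-V/def2-TZVP//B3LYP-D3(BJ)/def2-SVP in the gas phase lies 2.3 kcal/mol under the calculated value.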